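Let us begin with what the forecaster had in front of it: the structures, the bonds that change, the level, the medium and the question asked, and not one number of the calculation. We write the step on the board as drawn: `c1(Br)c(cc(cc1)N(C)C)COc1c(c(OC)c(cc1[CH:4]=[O:6])Br)Br.O=[C:3]([OH:11])[C@H]1[N:8](CCC1)/[CH:1]=[CH:9]/C>>c1(c(Br)ccc(N(C)C)c1)COc1c(c(c(cc1[C@@H:4]([C@@H:9](C)/[CH:1]=[N+:8]1\[C@H]([C:3](=O)[O-:11])CCC1)[OH:6])Br)OC)Br`

The drawing shows an addition of a proline enamine to an aldehyde.

We read the drawing together. In the reactants H11 sits on O11 of the acid group, and a double bond joins C9 and C1 next to N8. In the product C4-C9 is a new bond, the former H11 stands on O6, N8 carries a positive charge and O11 a negative one. H11-O11 breaks and O6-H11 forms. C1-C9 turns into a single bond, N8-C1 becomes double, and C4-O6 becomes a single bond.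

How high is this step, and where is the proton at its saddle point? The forecaster judged the enamine a strong nucleophile. It reasoned that the internal acid would activate the carbonyl well. The forecaster thought the ring bromines made the aldehyde fairly electrophilic. The forecaster argued that the product was charge-separated in the gas phase. Nothing outside the molecule would stabilise that separation. It concluded that this should keep the barrier from being very low.

For the proton, the forecaster reasoned that developing alkoxide character would make O6 far more basic than the carboxylate oxygen. It reasoned that charge separation in the gas phase would resist complete transfer. The forecaster expected both oxygen-hydrogen distances to be much longer than a normal bond. The forecaster pictured H11 close to the midpoint between the two oxygens. It placed its bet very slightly nearer O6, and it argued that transfer was needed to neutralise the alkoxide charge.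

Now we turn to the calculation.

The energies and geometries were produced by a neural network potential, OrbMol v2.

For the energies, gas-phase free energy (Grimme's treatment of low modes, at 298 K and 1 atm) is meant, counted from the complex of the two partners.

The step comes out with an 18.4 kcal/mol barrier; the blind guess of 14.0 kcal/mol for the barrier was 4.4 kcal/mol too low. Next on the board we write a 3.0 kcal/mol reaction energy from start to end of the path. The start is one located arrangement of the partners, in one conformer, which need not be the lowest.

Now the carbon skeleton. The optimised structure shows C4-C9 measuring 2.02 Å at the saddle point, against a C4-C9 distance of 1.57 Å in the path's last minimum.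

GFN2-xTB supplied the bond orders, of Wiberg's kind.

Around the new bond we read C4-C9 with a bond order of 0.41 in the transition structure, beside C1-C9 with a bond order of 1.35 and N8-C1 with a bond order of 1.44. At the two oxygen-bearing carbons we note C4-O6 with a bond order of 1.39 and O11-C3 with a bond order of 1.28. The proton's two contacts show O6-H11 with a bond order of 0.28 and H11-O11 with a bond order of 0.56.

Then the distances around H11. On the acid side we begin with an H11-O11 separation of 0.98 Å at the reactant end. The computed saddle point has an H11-O11 distance of 1.10 Å at the saddle; the guess of 1.22 Å for H11-O11 proved 0.12 Å too long.

On the aldehyde oxygen we write down an O6-H11 distance of 1.00 Å at the path's product end, and beside it an O6-H11 distance of 1.33 Å at the transition state.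

The guess of 1.20 Å for O6-H11 came out 0.13 Å too short. The potential approximates ωB97M-V/def2-TZVPD. To match DFT on steps of this kind, the energy of the saddle point was lowered by three tenths of a kcal/mol.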